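As drawn in `C1O[C@@H]2[C@H]1[O:1][CH2:9]2>>C1O[C@@H]2[C@H]1[O+:1]=[C-:9]2.[H][H]`, the reacting carbon C9 is a methylene carbon of a bicyclic ether: it is bound to the ring oxygen O1 on one side and to an unlabelled methine carbon on the other, and H9a and H9b are its two hydrogens. A class means here the same pattern of bonds that form, break or change their order, between the same elements; its members are steps of two public data sets, computed anew.

The reactant `C1O[C@H]2[CH2:9][O:1][C@@H]12` has six ring atoms, four carbons and two oxygens. Two four-membered rings, each holding one oxygen, share the carbon-carbon bond between two methine carbons. O1 is bound to one of these fusion carbons and C9 to the other, so O1 and C9 are directly bonded neighbours in one of the four-membered rings. The fusion carbon that bears C9 also bears the oxygen of the second ring, and the fusion carbon that bears O1 also bears the methylene carbon of the second ring. No atom of that second ring is labelled, and none of its bonds is among those that change. The molecule carries no substituent beyond its two rings: hydrogen fills every remaining valence on carbon.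

C9-H9a breaks and C9-H9b breaks, both at the one carbon, and H9a-H9b forms, so the two hydrogens leave as dihydrogen, `[H][H]`. At the saddle point C9, H9a and H9b form a three-membered ring, and C9-O1 lies outside that ring. New in the product `[C-:9]1=[O+:1][C@H]2CO[C@@H]12` is the double bond C9-O1, with a formal positive charge on O1 and a formal negative charge on C9, which now bears no hydrogen.

On geometries from B3LYP-D3(BJ)/def2-SVP throughout: electronic energies in the gas phase, with barriers from the minimum at the reactant end of the path. The barrier of this step: 91.7 kcal/mol at B3LYP/def2-SVP; 91.2 kcal/mol at B3LYP-D3(BJ)/def2-SVP; the move, -0.5 kcal/mol. Eight of ten of the 75 steps of its class computed alike show a move between -0.9 kcal/mol and -0.5 kcal/mol, with a median of -0.7 kcal/mol: this step lies at the upper edge of that span. For a next step of this class computed alike: add the class's median to the barrier at B3LYP/def2-SVP and allow for 0.2 kcal/mol: in eight of ten or more of these steps the sum lay that near the barrier at B3LYP-D3(BJ)/def2-SVP. For this step the sum is 91.0 kcal/mol and the barrier at B3LYP-D3(BJ)/def2-SVP 91.2 kcal/mol: 0.2 kcal/mol apart, within the allowance; without the median added the miss is 0.5 kcal/mol; this step is itself among the 75 steps counted.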